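In `[CH2:3]=[S+:6][O-:8].CCC(=O)/[CH:1]=[CH:5]\C>>CCC(=O)[C@@H:1]1[CH2:3][S:6][O:8][C@@H:5]1C` two bonds have to be made, C3-C1 and O8-C5. C3-S6 drops to a single bond, and C1-C5 drops to a single bond. C1 keeps the propanoyl group, C5 keeps its methyl group, and the product carries a ring of five atoms: C1, C3, S6, O8 and C5. The step drawn here, read from left to right, is a 1,3-dipolar cycloaddition of a sulfine (a thiocarbonyl oxide) to an alkene.

At which level was the geometry found? The saddle point and the minima on both sides were optimised at B3LYP-D3(BJ)/def2-SVP, and every other level named here is a single point on those geometries. At the saddle point the reacting atoms form a ring of five atoms, in an endo arrangement, with the propanoyl carbonyl group s-cis to the C1-C5 double bond.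

Three questions remain open. How high is the barrier at the geometry's own level? What does each other level give for this saddle point? And by how much does each of those barriers differ from the one at the geometry's own level? For the energies, barriers are counted from the separated molecules; unless something else is named they are given in electronic energy, in the gas phase, at B3LYP-D3(BJ)/def2-SVP.

At the geometry's own level, the calculation gives a 6.1 kcal/mol barrier in electronic energy above the separated molecules at B3LYP-D3(BJ)/def2-SVP in the gas phase. The same saddle point comes out with a 15.0 kcal/mol barrier in electronic energy above the separated molecules at B3LYP/def2-SVP//B3LYP-D3(BJ)/def2-SVP in the gas phase. The next single point yields a 5.8 kcal/mol barrier in electronic energy above the separated molecules at PBE0-D3(BJ)/def2-SVP//B3LYP-D3(BJ)/def2-SVP in the gas phase. Then comes an 8.2 kcal/mol barrier in electronic energy above the separated molecules at M06-2X/6-31G(d)//B3LYP-D3(BJ)/def2-SVP in the gas phase. The last single point yields a 13.4 kcal/mol barrier in electronic energy above the separated molecules at ωB97X-D/6-311+G(d,p)//B3LYP-D3(BJ)/def2-SVP in the gas phase.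

And the two ends of the path? The geometry's own level puts the step at a reaction energy of -44.8 kcal/mol in electronic energy between the separate, relaxed molecules of the two sides at B3LYP-D3(BJ)/def2-SVP in the gas phase. The single points begin with a reaction energy of -36.2 kcal/mol in electronic energy between the separate, relaxed molecules of the two sides at B3LYP/def2-SVP//B3LYP-D3(BJ)/def2-SVP in the gas phase. Next stands a reaction energy of -51.9 kcal/mol in electronic energy between the separate, relaxed molecules of the two sides at PBE0-D3(BJ)/def2-SVP//B3LYP-D3(BJ)/def2-SVP in the gas phase. Then comes a reaction energy of -53.9 kcal/mol in electronic energy between the separate, relaxed molecules of the two sides at M06-2X/6-31G(d)//B3LYP-D3(BJ)/def2-SVP in the gas phase. The last entry is a reaction energy of -44.9 kcal/mol in electronic energy between the separate, relaxed molecules of the two sides at ωB97X-D/6-311+G(d,p)//B3LYP-D3(BJ)/def2-SVP in the gas phase.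

What remains is the size of each shift in the barrier. The dispersion term has an entry of its own: at B3LYP-D3(BJ)/def2-SVP, in electronic energy, the D3(BJ) dispersion term lowers the barrier, counted from the separated molecules, by 9.0 kcal/mol. Among the other levels, in electronic energy in the gas phase, the change from B3LYP-D3(BJ)/def2-SVP to PBE0-D3(BJ)/def2-SVP//B3LYP-D3(BJ)/def2-SVP moves the barrier, counted from the separated molecules, by 0.2 kcal/mol, which counts as about the same. Next, in electronic energy in the gas phase, the change from B3LYP-D3(BJ)/def2-SVP to M06-2X/6-31G(d)//B3LYP-D3(BJ)/def2-SVP raises the barrier, counted from the separated molecules, by 2.2 kcal/mol. Finally, in electronic energy in the gas phase, the change from B3LYP-D3(BJ)/def2-SVP to ωB97X-D/6-311+G(d,p)//B3LYP-D3(BJ)/def2-SVP raises the barrier, counted from the separated molecules, by 7.4 kcal/mol. Outside that comparison, for steps of this kind the more reliable ωB97M-V/def2-TZVP puts the reaction energy about 7 kcal/mol higher than ωB97X-D/6-311+G(d,p) does, which would make it about -38 kcal/mol for this step. ωB97M-V/def2-TZVP also gives this step a barrier of 16.3 kcal/mol.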